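What does one methylene, slipped between an oxygen and a reacting carbon, do to a ring closure? The methoxy member is drawn as `CO/[CH:4]=[CH:3]/[CH:7]=[CH:1]/C.FC(F)C[CH:9]=[O:5]>>CO[C@@H:4]1[CH:3]=[CH:7][C@H:1](C)[O:5][C@@H:9]1CC(F)F`, and the methoxymethyl member as `COC/[CH:4]=[CH:3]/[CH:7]=[CH:1]/C.FC(F)C[CH:9]=[O:5]>>COC[C@@H:4]1[CH:3]=[CH:7][C@H:1](C)[O:5][C@@H:9]1CC(F)F`. In both, the open chain carries a methyl group on C1 and the varied group on C4, and the aldehyde brings C9 and O5. Two bonds form, C4-C9 and C1-O5, and they close a six-membered ring of C4, C3, C7, C1, O5 and C9. C3-C7 rises to a double bond, and C3-C4, C1-C7 and C9-O5 drop to single bonds. The varied group sits on C4, an atom that gains a bond: in the methoxy member the oxygen is attached to C4 directly, and in the methoxymethyl member a methylene stands between C4 and that oxygen. Three questions stand open. How high is the barrier in each member? Does the change reach only the bond at C4, or also C1-O5 at the other end of the chain? How evenly do the two bonds form, and where does the step end?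

Unless something else is named, barriers are counted from the separated molecules and given in electronic energy, in the gas phase, at ωB97M-V/def2-TZVP//B3LYP-D3(BJ)/def2-SVP. In the calculation, from the methoxy member to the methoxymethyl member the barrier in electronic energy above the separated molecules at ωB97M-V/def2-TZVP//B3LYP-D3(BJ)/def2-SVP in the gas phase goes down by 2.5 kcal/mol, from 23.1 kcal/mol to 20.6 kcal/mol.

The group stands on C4. The bond to ask about next is C4-C9, at the carbon that bears the group. C4-C9 at the transition state of the methoxymethyl member, 1.99 Å, is shorter than that bond at the transition state of the methoxy member, 2.03 Å. The other new bond lies at the far end of the chain, on C1. C1-O5 at the transition state of the methoxymethyl member, 2.07 Å, is longer than that bond at the transition state of the methoxy member, 2.03 Å.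

How far have the two bonds come? The bond orders are of Wiberg's kind, in the IAO basis, at B3LYP-D3(BJ)/def2-SVP. The mean share of their change in bond order that the two forming bonds have made at the transition state of the methoxy member, 42%, and that at the transition state of the methoxymethyl member, 43%, are about the same. Within the methoxymethyl member, at the transition state of the methoxymethyl member, C1-O5 is less advanced than C4-C9. On the evenness of the change, the synchronicity at the transition state of the methoxymethyl member, 0.80, is smaller than that at the transition state of the methoxy member, 0.87. Along the path, the transition state is central in both members.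

Where does the step end? In the computed energies of the closed rings, the reaction energy in electronic energy between the separate, relaxed molecules of the two sides at ωB97M-V/def2-TZVP//B3LYP-D3(BJ)/def2-SVP in the gas phase for the methoxy member, -26.3 kcal/mol, is higher than that for the methoxymethyl member, -31.8 kcal/mol. For the same pair, the calculation also has that the barrier in electronic energy above the separated molecules at B3LYP-D3(BJ)/def2-SVP in the gas phase for the methoxymethyl member, 13.9 kcal/mol, is lower than that for the methoxy member, 18.0 kcal/mol.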